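`C[C:7](C)=[N+:6](c1ccccc1)[BH3-:5]`

Two methyl groups sit on C7, a phenyl ring sits on N6, and B5 is attached to N6 and carries three hydrogens, H5 among them: `C[C:7](C)=[N+:6](c1ccccc1)[BH3-:5]>>C[CH:7](C)[N:6](c1ccccc1)[BH2:5]`. The step drawn here, read from left to right, is a hydride shift from boron to carbon in the Lewis adduct of a borane and an imine. The step starts from the Lewis adduct of the borane and the imine, and the B-N bond stays; the saddle point and the path are computed here for that adduct alone, in the gas phase. In the drawn reactant, C7 is the carbon end of a carbon-nitrogen double bond to N6 and carries no hydrogen. N6 has three partners, namely C7, B5 and a carbon of the phenyl ring, and it bears a formal positive charge, while B5 bears a formal negative charge. The atoms B5, N6 and C7 form a chain, and H5 passes from one end of that chain to the other, with N6 in the middle. B5-H5 breaks and H5-C7 forms. C7-N6 drops to a single bond. In the drawn product, C7 carries the former H5 and the two methyl groups, which makes an isopropyl group on N6, and B5 has two hydrogens left. N6 and B5 are both neutral as drawn. One level serves throughout, B3LYP-D3(BJ)/def2-SVP, and the energies are electronic; a solvent model enters by single points alone, on the geometries optimised in the gas phase; as its zero a barrier has the reactant at its lowest located minimum. From the gas phase to a conductor-like polarizable continuum model of acetonitrile this step's barrier goes from 25.9 kcal/mol to 28.9 kcal/mol: a change of +3.0 kcal/mol. Looking at all 108 counted steps of this class, this change of medium moves the barrier by +2.7 kcal/mol in the median; +1.9 kcal/mol to +3.3 kcal/mol covers eight of ten steps; this step is one of the counted; it lies within that span. As for a further step of this class, the class's rule gives that step's barrier in the conductor-like model of acetonitrile as the one in the gas phase plus 2.7 kcal/mol; the margin that goes with the estimate is 0.8 kcal/mol (so far does the span reach from its median); that margin is on the change of medium alone. On the present step 25.9 kcal/mol plus 2.7 kcal/mol comes out at 28.6 kcal/mol; the barrier computed in the conductor-like model of acetonitrile is 28.9 kcal/mol; the gap, 0.3 kcal/mol, lies inside the margin; had nothing been added, 3.0 kcal/mol would lie between the two.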